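`CC(=O)C(C)(C)[C:8]#[CH:9].C[S:3][OH:6]`

The terminal alkyne carbon C9 carries one hydrogen, and its neighbour C8 is bonded to a quaternary carbon that bears two methyl groups and an acetyl group. In the partner, S3 carries a methyl group and is bonded to O6, which carries H6. The reaction as drawn is `CC(=O)C(C)(C)[C:8]#[CH:9].C[S:3][OH:6]>>CC(=O)C(C)(C)[C:8](=[CH2:9])[S@@:3](C)=[O:6]`. The step drawn here, read from left to right, is a syn addition of a sulfenic acid to an alkyne over five centres, giving the vinyl sulfoxide. Two bonds form, C9-H6 and C8-S3, and O6-H6 breaks. C9-C8 drops to a double bond, and S3-O6 rises to a double bond. In the product, C9 is a methylene end that carries the former H6 beside its original hydrogen, and S3 is bonded to its methyl carbon, to O6 and to C8.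

All of this change passes through one saddle point, and that one point can be quoted with several numbers. How high does it stand? Is its height counted from the two separated molecules or from the complex that they form? How far does the number move when the structures stay as they are and the level of theory changes? How far does it move when a continuum of solvent surrounds the molecules? The setting, unless another is named: electronic energy, ωB97M-V/def2-TZVP//B3LYP-D3(BJ)/def2-SVP, the gas phase, with a barrier measured from the separated molecules. The calculation assigns the step a barrier of 11.4 kcal/mol in electronic energy above the separated molecules at ωB97M-V/def2-TZVP//B3LYP-D3(BJ)/def2-SVP in the gas phase.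

The two partners also meet in a complex at the reactant end of the path, and that minimum is a starting point of its own. Counted from there, the same saddle point carries a barrier of 17.4 kcal/mol in electronic energy above the complex of the two partners at ωB97M-V/def2-TZVP//B3LYP-D3(BJ)/def2-SVP in the gas phase. The gap between the two zeros can also be read at the level of the geometries. Counted from the complex of the two partners the barrier in electronic energy at B3LYP-D3(BJ)/def2-SVP in the gas phase is 9.0 kcal/mol higher than counted from the separated molecules. One caution: in a basis of this size each partner borrows the other's basis functions once the two are close, which lowers the complex and the transition state by a few kcal/mol against the separated molecules (basis-set superposition).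

The level of theory comes next, with every structure left untouched. With the saddle point and the minima on both sides kept as optimised at B3LYP-D3(BJ)/def2-SVP, the barrier in electronic energy above the separated molecules in the gas phase comes to 4.8 kcal/mol at B3LYP-D3(BJ)/def2-SVP, 2.5 kcal/mol at PBE0-D3(BJ)/def2-SVP, 4.3 kcal/mol at PBE0-D3(BJ)/def2-TZVP and 11.4 kcal/mol at ωB97M-V/def2-TZVP. Each of these values can be set against the one at the level of the geometries. In electronic energy in the gas phase, the change from B3LYP-D3(BJ)/def2-SVP to PBE0-D3(BJ)/def2-SVP//B3LYP-D3(BJ)/def2-SVP lowers the barrier, counted from the separated molecules, by 2.3 kcal/mol. For the second comparison, in electronic energy in the gas phase, the change from B3LYP-D3(BJ)/def2-SVP to PBE0-D3(BJ)/def2-TZVP//B3LYP-D3(BJ)/def2-SVP moves the barrier, counted from the separated molecules, by 0.5 kcal/mol: the two values count as about the same.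

The medium comes last, with two solvents, each treated by two continuum models. Going from the gas phase to a conductor-like polarizable continuum model of acetonitrile at B3LYP-D3(BJ)/def2-SVP, in electronic energy, raises the barrier, counted from the separated molecules, by 3.3 kcal/mol. The second model gives its own value. Going from the gas phase to the SMD (solvation model based on density) continuum model of acetonitrile at B3LYP-D3(BJ)/def2-SVP, in electronic energy, raises the barrier, counted from the separated molecules, by 3.1 kcal/mol. The same pair of models is then used once more. Going from the gas phase to a conductor-like polarizable continuum model of toluene at B3LYP-D3(BJ)/def2-SVP, in electronic energy, raises the barrier, counted from the separated molecules, by 2.0 kcal/mol. The second model again gives its own value. Going from the gas phase to the SMD (solvation model based on density) continuum model of toluene at B3LYP-D3(BJ)/def2-SVP, in electronic energy, raises the barrier, counted from the separated molecules, by 1.9 kcal/mol.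

The step leads to the vinyl sulfoxide `C=C([S@@](C)=O)C(C)(C)C(C)=O`. The path shows a reaction energy that comes to -17.3 kcal/mol in electronic energy between the minima at the two ends of the path at B3LYP-D3(BJ)/def2-SVP in the gas phase. The step shows a reaction energy that comes to -23.6 kcal/mol in electronic energy between the minima at the two ends of the path at ωB97M-V/def2-TZVP//B3LYP-D3(BJ)/def2-SVP in the gas phase.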